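How far along its path does the saddle point of this step lie, and where does that place it among steps of its own kind?

Take the drawing to begin with, and look at what sits on and next to the reacting atoms: `[CH2:2]=[O+:3][O-:8].C[C:7](C(F)(F)F)=[CH2:5]>>C[C@:7]1(C(F)(F)F)[CH2:2][O:3][O:8][CH2:5]1`. On the left stands `[CH2:2]=[O+:3][O-:8]`, a chain of three heavy atoms, C2, O3 and O8. C2 is a methylene end that carries two hydrogens and a double bond to O3. O3, in the middle of the chain, bears the formal positive charge. O8, at the other end, bears the formal negative charge and has O3 as its one neighbour. Beside it stands the alkene `[CH2:5]=[C:7](C)C(F)(F)F`, whose double bond joins C7 to C5. C5 is a methylene end with two hydrogens. C7 carries a methyl group and a trifluoromethyl group, so both substituents of the alkene stand on one carbon, and the three fluorine atoms sit on the carbon next to C7.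

As drawn, from left to right, this step is a 1,3-dipolar cycloaddition of a carbonyl oxide to an alkene.

Now walk through it atom by atom. Each end of the chain meets one end of the double bond: C2 goes to C7, the carbon with the two groups, and O8 goes to C5, the methylene end. C2-C7 is a new bond, and so is O8-C5. That makes two bonds that form, and no pair of atoms comes apart. C2-O3 drops to a single bond. C7-C5 drops to a single bond as well. Now count around the product `C[C:7]1(C(F)(F)F)[CH2:2][O:3][O:8][CH2:5]1`: C7, C2, O3, O8, C5 and back to C7, a five-membered ring. The two oxygens stay joined to each other, and the formal charges are gone. C2 now stands between C7 and O3, and C5 stands between C7 and O8. C7 still holds its methyl and trifluoromethyl groups, and with its two ring neighbours it bears four carbons. The path to this ring passes through an exo transition state. Endo and exo go by the alkene's methyl group here, and not by its trifluoromethyl group. How far have C2-C7 and O8-C5 come at that saddle point, and what do the other steps of the class show?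

Energies are electronic, at B3LYP-D3(BJ)/def2-SVP in the gas phase, counted from the complex of the two partners; how far a bond has come means the share made of its change in Wiberg bond order between the path's two ends. The step has a barrier of 1.6 kcal/mol and a reaction energy of -59.7 kcal/mol. At the saddle point C2-C7 measures 2.49 Å (bond order 0.19) and O8-C5 measures 2.31 Å (bond order 0.22). At the saddle point the two forming bonds have come 18% of their way on the mean; its class, 66 steps computed alike, has a median of 21%, with eight of ten from 17% to 27%: this step lies at the lower edge of that span, within a point of its end. Of these steps the half with a reaction energy of -52.5 kcal/mol or under has its saddle points at a median of 20%, the other half at 25%: in this class the bonds have come less far at the saddle points of the more downhill steps; this step is of the more downhill half. Three classes computed alike, in the order of their median reaction energies, each with that median and with the median of how far the bonds have come at its saddle points: this step's class, 66 steps: -52.5 kcal/mol, 21%; a 1,3-shift of boron from carbon to oxygen in an alpha-boryl ketone, 59 steps: -13.4 kcal/mol, 52%; a loss of carbon dioxide from a 1,3,4-oxathiazol-2-one to a nitrile sulfide, 201 steps: +8.4 kcal/mol, 62%. On a next step of this step's class allow for 6 points to either side of the class's median: eight of ten or more of its steps lie within that; less far the more downhill that next step is.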